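`CC(C)C[C@H:2]([CH:1]=[CH2:7])[N+:8](C)(C)[O-:9]`

Around one carbon, C2, the drawing puts a vinyl group, an isobutyl group and a positively charged nitrogen: `CC(C)C[C@H:2]([CH:1]=[CH2:7])[N+:8](C)(C)[O-:9]>>CC(C)C/[CH:2]=[CH:1]/[CH2:7][O:9][N:8](C)C`.

As drawn, from left to right, this step is a [2,3]-Meisenheimer rearrangement of an allylic amine oxide.

What exactly is attached to C2 in the reactant? Four different things: one hydrogen, the isobutyl group, the vinyl group and N8. C2 is therefore a stereocentre as drawn.

What does the vinyl group consist of? C1 is the inner carbon, bonded to C2 and bearing one hydrogen. C7 is the outer carbon, a methylene end with two hydrogens, and it is joined to the rest of the molecule through C1 alone.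

Where do the formal charges lie? N8 has four bonds, to C2, to O9 and to two methyl groups, and it carries the positive charge. O9 is bonded to N8 alone and carries the negative charge. The molecule as a whole is neutral.

Which bonds change? C7-O9 forms, joining the methylene end of the vinyl group to the oxide oxygen. C2-N8 breaks, parting the nitrogen from the carbon that bears the isobutyl group. C1-C2 rises to a double bond. C7-C1 drops to a single bond. One bond therefore forms, one breaks, and two change their order. N8 and O9 remain bonded to each other, and no hydrogen changes its atom.

What is new in the product, `CC(C)C/[CH:2]=[CH:1]/[CH2:7][O:9][N:8](C)C`? The double bond now lies between C1 and C2 and is drawn trans, and the stereocentre is gone. O9 now bears C7 as well as N8, and neither atom carries a formal charge.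

Counted from the reactant at its lowest located minimum; in this class one molecule passes through the saddle point; all at B3LYP-D3(BJ)/def2-SVP, geometries and harmonic frequencies too, as an ideal gas at 298.15 K and 1 atm. Added here are the changes in zero-point energy and thermal enthalpy and the entropy term, which is minus the temperature times the change in entropy. In electronic energy 10.1 kcal/mol, in free energy 9.5 kcal/mol: this reaction's correction comes to -0.6 kcal/mol. 33 reactions of the class are counted: their median correction is -0.9 kcal/mol, and four of five run from -1.8 kcal/mol to -0.3 kcal/mol; here it lies inside that range. Among these reactions a correction of -0.9 kcal/mol brought the electronic barrier to the one in free energy, within a margin of 0.9 kcal/mol, in at least four cases in five. 10.1 kcal/mol less 0.9 kcal/mol leaves 9.2 kcal/mol; computed: 9.5 kcal/mol; the gap, 0.3 kcal/mol, lies inside the margin. This step's electronic barrier is better taken from ωB97M-V/def2-TZVP, which on the same geometries gives 20.7 kcal/mol.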